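In `C[c:4]1[nH][c:6](O)[cH:5][cH:3]1>>C[C:4]12N[C:6]1(O)[CH:5]=[CH:3]2`, a methyl group sits on C4 and a hydroxyl group on C6, and each of these two carbons is bonded to the ring nitrogen, which carries a hydrogen. Sorted by what happens to the bonds, this step stands with steps that start from one molecule, from two public data sets, recomputed at one level, in which likewise a carbon-carbon bond forms, an aromatic carbon-carbon bond becomes a double bond, two aromatic carbon-carbon bonds become single bonds and two aromatic carbon-nitrogen bonds become single bonds. Of a structure only the changing bonds, and which of them have an atom in common, decide on membership; 9 non-hydrogen atoms is the largest member's size. The reactant is a pyrrole, a five-membered ring of four carbons and one nitrogen. C3 and C5 are its other two ring carbons, each with one hydrogen, C3 bonded to C4 and C5 bonded to C6. Drawn with alternating bonds, the ring has double bonds at C4-C3 and C6-C5 and a single bond at C5-C3. C4 and C6 have no bond to each other in the reactant: the nitrogen lies between them on one side of the ring, C3 and C5 on the other. In this step the C6-C4 bond forms. C6-C5 drops to a single bond, C4-C3 drops to a single bond, and C5-C3 rises to a double bond. The product has two rings sharing the new bond: a three-membered ring of two carbons and the nitrogen, and a four-membered ring of four carbons. C4 now bears the methyl group, the nitrogen, C3 and C6, all through single bonds. C6 bears the hydroxyl group, the nitrogen, C5 and C4, and C3 and C5 are the two ends of the double bond. One level throughout, B3LYP-D3(BJ)/def2-SVP, geometries and harmonic frequencies included; 298.15 K, an ideal gas at 1 atm; in this class one molecule passes through the saddle point; each barrier is taken from the minimum at the reactant end of the path. A free energy of activation holds more than the electronic barrier: the changes in zero-point energy and thermal enthalpy, and the entropy change times minus the temperature. A correction of -2.2 kcal/mol leads from this step's barrier of 98.8 kcal/mol in electronic energy to 96.6 kcal/mol in free energy. 58 of this class's steps give a median correction of -1.8 kcal/mol; their middle four fifths span -2.8 kcal/mol to -0.9 kcal/mol; the step told here lies inside that range. For a further step of the class: its electronic barrier less 1.8 kcal/mol, margin 1.0 kcal/mol: enough in at least four of five counted steps. What the median correction gives here, 97.0 kcal/mol, misses the computed 96.6 kcal/mol by 0.4 kcal/mol: inside the margin.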